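`COc1cccc([C:8]2=[C:3](Cl)[C@@H:1]3CC[C@H:4]2[C:7]3=[O:2])c1`

Two groups sit beside the reacting atoms of this bicyclic ketone. C3 bears a chlorine atom, and C8 bears an aryl ring that carries a methoxy group in the meta position. C3 and C8 are joined by the one double bond of the ketone's carbon skeleton. C3 is bonded to the bridgehead C1, and C8 is bonded to the bridgehead C4. Each bridgehead carries one hydrogen and no other substituent. Three links connect the two bridgeheads: the C3 and C8 pair, a chain of two methylene groups, and the single carbon C7, which holds O2 as a ketone. The two carbon chains and the bridgeheads make up a six-membered ring, and C7 spans that ring from C1 to C4.

The reaction as drawn is `COc1cccc([C:8]2=[C:3](Cl)[C@@H:1]3CC[C@H:4]2[C:7]3=[O:2])c1>>COc1cccc([C:8]2=[CH:4]CC[CH:1]=[C:3]2Cl)c1.[C-:7]#[O+:2]`.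

As drawn, from left to right, this step is a cheletropic loss of carbon monoxide from a cyclic ketone to a diene.

The bonds that must change can be read from the two sides. C1-C7 and C4-C7 break, which frees C7 and O2 from the ring. C1-C3 rises to a double bond. C8-C4 rises to a double bond. C3-C8 drops to a single bond. C7-O2 rises to the triple bond of carbon monoxide. The chlorine stays on C3 and the aryl ring stays on C8, and the six-membered ring is left with two double bonds joined through C3-C8.

The forecaster reasoned from these structures alone that nothing would have to rotate or migrate, so the path should run in one stage over one transition state. It reasoned that the conjugated diene, extended by the aryl ring on C8, and carbon monoxide would be very stable products. On those grounds the forecaster expected an early transition state, with the two bridge bonds only partly stretched. The forecaster argued that the same products would keep the barrier down. The two bridge bonds were not expected to be equal. The forecaster reasoned that electron deficiency at C1 would spread through C3 onto C8, where the aryl ring could share it. It also thought that the chlorine on C3 would weaken the neighbouring bond to C1. C1-C7 was therefore expected to lengthen earlier than C4-C7.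

What follows is electronic energy at B3LYP-D3(BJ)/def2-SVP in the gas phase wherever nothing else is named, with each barrier counted from the minimum at the reactant end of the path. The charges are IAO charges and the bond orders are of Wiberg's kind, in the IAO basis.

The atoms to watch along the path are C7 and the two bridgeheads it joins. At 4% of the stretch of the path in which the bonds change the electronic energy at B3LYP-D3(BJ)/def2-SVP in the gas phase is 11.1 kcal/mol above the minimum at the reactant end of the path, with C1-C7 at 1.69 Å (bond order 0.82), C4-C7 at 1.58 Å (0.88).

Do the two bridge bonds change together or one after the other? C1-C7 is half changed at 42% of the stretch of the path in which the bonds change, and C4-C7 is half changed at 48% of that stretch. The blind forecast that C1-C7 would change before C4-C7 along the path has the numbers leaning in its favour: they put C1-C7 ahead, though not by enough on every measure for a firm call.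

The next place to look is the top of the climb, where the same two bridge bonds can be read again. Where does the transition state lie? The transition state comes at 50% of the stretch of the path in which the bonds change. At 50% of the stretch of the path in which the bonds change the electronic energy at B3LYP-D3(BJ)/def2-SVP in the gas phase is 35.8 kcal/mol above the minimum at the reactant end of the path, with C1-C7 at 2.17 Å (bond order 0.36), C4-C7 at 2.04 Å (0.43).

The point at 50% of that stretch is not the path's end: its energy stands 25.5 kcal/mol above the minimum at the product end of the path. The step has a reaction energy in electronic energy between the minima at the two ends of the path at B3LYP-D3(BJ)/def2-SVP in the gas phase that comes to 10.3 kcal/mol.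

The blind forecast that the transition state would be early does not hold: judged by how far the bond changes have come, the transition state is central.

How high is the saddle point? The climb comes out as a barrier of 35.8 kcal/mol in electronic energy above the minimum at the reactant end of the path at B3LYP-D3(BJ)/def2-SVP in the gas phase. Beside it stands a barrier of 38.2 kcal/mol in electronic energy above the minimum at the reactant end of the path at ωB97M-V/def2-TZVP//B3LYP-D3(BJ)/def2-SVP in the gas phase. The blind forecast of 21.0 kcal/mol for the barrier in electronic energy above the minimum at the reactant end of the path at B3LYP-D3(BJ)/def2-SVP in the gas phase came out 14.8 kcal/mol too low.

The blind forecast that the path would run in one stage holds: the path runs in one stage.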